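`Br[C:8]([CH:10]=[C:2]=[O:7])=[O:1].C[C:4]#[CH:5]`

Let us start with the two bonds we have to make, O1-C4 and C2-C5, in the reaction as drawn on the board: `Br[C:8]([CH:10]=[C:2]=[O:7])=[O:1].C[C:4]#[CH:5]>>C[c:4]1[o:1][c:8](Br)[cH:10][c:2](=[O:7])[cH:5]1`. As drawn, from left to right, this step is a [4+2] cycloaddition of an alpha-oxoketene with an alkyne to a 4H-pyran-4-one. We read the partners one at a time. In `Br[C:8]([CH:10]=[C:2]=[O:7])=[O:1]` the bromine stands on C8, C8 carries a double bond to O1 and a single bond to C10, and C10, C2 and O7 make up the ketene chain, with C2 in the middle, doubly bonded to C10 and to O7. In `C[C:4]#[CH:5]` C4 carries the methyl group, C5 carries a hydrogen, and C4-C5 is the triple bond of the alkyne. So O1, at one end of the chain O1, C8, C10, C2, has to meet C4, and C2, at the other end, has to meet C5. Nothing has to break outright in this drawing; the rest is a change of bond type. A word on our yardstick: by bond order is meant the Wiberg bond order in the IAO basis. O1-C8 drops to a single bond, C10-C2 drops to a single bond, C4-C5 drops to a double bond, and C8-C10 gains double-bond character. The product `Cc1cc(=O)cc(Br)o1` holds a six-membered ring with one oxygen in it, and it keeps the bromine and the methyl group as substituents, with the other oxygen outside the ring as a carbonyl group.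

For the energies, barriers are counted from the complex of the two partners; unless something else is named they are given in electronic energy, in the gas phase, at B3LYP-D3(BJ)/def2-SVP. Now we put our eyes on C2 and C5, and on O1 and C4: at 26% of the stretch of the path in which the bonds change the electronic energy at B3LYP-D3(BJ)/def2-SVP in the gas phase is 15.9 kcal/mol above the complex of the two partners, with O1-C4 at 2.50 Å (bond order 0.05), C2-C5 at 1.97 Å (0.37). Where does the transition state lie? The transition state comes at 33% of the stretch of the path in which the bonds change. The height of that saddle point comes out as a barrier of 16.5 kcal/mol in electronic energy above the complex of the two partners at B3LYP-D3(BJ)/def2-SVP in the gas phase. Beside it we write a barrier of 23.1 kcal/mol in electronic energy above the complex of the two partners at ωB97M-V/def2-TZVP//B3LYP-D3(BJ)/def2-SVP in the gas phase. How far have the two forming bonds gone at that saddle point? The two forming bonds have made 27% of their change in bond order at the transition state, on average: by that measure (under 40% early, over 60% late) it is early; where it lies on the way, in per cent of the stretch, is another measure. And which of O1-C4 and C2-C5 has come further there? At the transition state, O1-C4 is less advanced than C2-C5.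

Back to O1 with C4 and C2 with C5: at 50% of the stretch of the path in which the bonds change the electronic energy at B3LYP-D3(BJ)/def2-SVP in the gas phase is 13.9 kcal/mol above the complex of the two partners, with O1-C4 at 2.26 Å (bond order 0.23), C2-C5 at 1.64 Å (0.76). We note that the point at 50% of that stretch is not the path's end: its energy stands 60.9 kcal/mol above the minimum at the product end of the path. For the step we write a reaction energy of -47.0 kcal/mol in electronic energy between the minima at the two ends of the path at B3LYP-D3(BJ)/def2-SVP in the gas phase.

Do C2-C5 and O1-C4 change together or one after the other? Along the path C2-C5 changes before O1-C4. The path runs in one stage. C2-C5 is half changed at 35% of the stretch of the path in which the bonds change, and O1-C4 is half changed at 69% of that stretch.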